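The first look goes to the drawing: `CS[C:2]([O:5][CH2:6][C:4](c1ncco1)=[CH2:1])=[S:7]>>CS[C:2](=[O:5])[S:7][CH2:1][C:4](c1ncco1)=[CH2:6]`.

The forecaster thought at once of the driving force, a carbon-sulfur double bond traded for a much stronger carbon-oxygen double bond. The rest of the drawing can be read directly. C2 carries a methylthio group, a double bond to S7 and a single bond to O5. From O5 the chain runs through the methylene carbon C6 to C4, which bears an oxazole ring and the terminal methylene carbon C1. Across the step, S7-C1 forms and O5-C6 breaks. C2-O5 rises to a double bond and S7-C2 drops to a single bond, while C6-C4 rises to a double bond and C4-C1 drops to a single bond.

As drawn, from left to right, this step is a concerted [3,3] rearrangement of an O-allylic thiono compound to the S-allylic thiolo compound.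

The forecaster pictured partial positive character on C4 and C6 as the carbon-oxygen bond ionized, but was mistaken about C4, since an allyl cation carries its charge on the end carbons, here C6 and C1. From its own picture, the forecaster judged that an electron-poor azole ring on C4 would be slightly destabilizing. That should place the barrier a little above that of the plain allyl compound, and the forecaster guessed a figure on those grounds. For the geometry, the forecaster expected the breaking O5-C6 bond to be strongly stretched at the transition state. It expected the forming S7-C1 bond to be still long. The forecaster pictured the soft sulfur reaching in from a distance. It reasoned that the long, soft carbon-sulfur bond would be formed only loosely. It also reasoned that the carbon-oxygen bond would already be well stretched. The forecaster concluded that these two effects would roughly compensate, and that the transition state would be central.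

Now the calculation. Along the path the bonds change in one stage. The optimised saddle point has a single imaginary frequency of 450i cm-1, and its six reacting atoms form a ring in the chair shape. S7-C1 makes up 19% of the stretching of the two forming and breaking bonds in the imaginary mode, while O5-C6 makes up 81% of the stretching of the two forming and breaking bonds in the imaginary mode.

For the energies, barriers are counted from the reactant at its lowest located minimum; unless something else is named they are given in free energy (harmonic, 1 M), in the gas phase, at PBE0-D3(BJ)/def2-SVP//B3LYP-D3(BJ)/def2-SVP. Between the two ends of the step stands a -16.4 kcal/mol reaction energy in free energy (harmonic, 1 M) between the separate, relaxed molecules of the two sides at PBE0-D3(BJ)/def2-SVP//B3LYP-D3(BJ)/def2-SVP in the gas phase. The choice of medium can be examined next. For acetonitrile, going from the gas phase to the SMD (solvation model based on density) continuum model of acetonitrile at B3LYP-D3(BJ)/def2-SVP, in electronic energy, lowers the barrier, counted from the reactant at its lowest located minimum, by 1.1 kcal/mol. In the second treatment of that solvent, going from the gas phase to a conductor-like polarizable continuum model of acetonitrile at B3LYP-D3(BJ)/def2-SVP, in electronic energy, moves the barrier, counted from the reactant at its lowest located minimum, by 1.0 kcal/mol, which counts as about the same. Toluene gets the same two treatments. With the first of them, going from the gas phase to the SMD (solvation model based on density) continuum model of toluene at B3LYP-D3(BJ)/def2-SVP, in electronic energy, moves the barrier, counted from the reactant at its lowest located minimum, by 0.3 kcal/mol, which counts as about the same. With the second, going from the gas phase to a conductor-like polarizable continuum model of toluene at B3LYP-D3(BJ)/def2-SVP, in electronic energy, moves the barrier, counted from the reactant at its lowest located minimum, by 0.5 kcal/mol, which counts as about the same.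

The gas phase remains the reference for the comparison of methods. In the calculation, keeping the structures of the saddle point and of the minima on both sides as B3LYP-D3(BJ)/def2-SVP gave them, the barrier in free energy (harmonic, 1 M) above the reactant at its lowest located minimum in the gas phase is 24.4 kcal/mol at B3LYP-D3(BJ)/def2-SVP, 28.2 kcal/mol at M06-2X/6-311+G(d,p), 25.4 kcal/mol at PBE0-D3(BJ)/def2-TZVP, 29.4 kcal/mol at ωB97X-D/def2-TZVP and 26.8 kcal/mol at PBE0-D3(BJ)/def2-SVP. The blind forecast of 27.0 kcal/mol for the barrier in free energy (harmonic, 1 M) above the reactant at its lowest located minimum at PBE0-D3(BJ)/def2-SVP//B3LYP-D3(BJ)/def2-SVP in the gas phase was 0.2 kcal/mol too high, which counts as a hit.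

The geometry of the saddle point comes next, beginning with the breaking bond. Starting from an O5-C6 distance of 1.44 Å at the reactant end of the path, this bond reaches an O5-C6 distance of 1.87 Å at the transition state. The forecast of 2.05 Å for O5-C6 was 0.18 Å too long. The forming bond ends at an S7-C1 distance of 1.85 Å at the product end of the path, and the saddle point has an S7-C1 distance of 2.52 Å at the transition state. The forecast of 2.45 Å for S7-C1 was 0.07 Å too short, which counts as a hit.

The electronic description of the same structure remains to be read. Here the bond orders are of Wiberg's kind, in the IAO basis and the charges are IAO charges, at B3LYP-D3(BJ)/def2-SVP. The two bonds that form and break carry a bond order of 0.34 for S7-C1 at the transition state and a bond order of 0.44 for O5-C6. Around the ring, the structure has a bond order of 1.40 for C2-O5 and a bond order of 1.37 for S7-C2. The allyl part of the ring shows a bond order of 1.31 for C6-C4 and a bond order of 1.47 for C4-C1. At the oxygen, the charges are -0.28 e on O5 at the reactant end of the path and -0.38 e on O5 at the transition state. At the sulfur, the corresponding pair is -0.15 e on S7 at the reactant end of the path and -0.13 e on S7 at the transition state.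

The remaining question is the position of the saddle point along the path. S7-C1 has covered 35% of the way to its product bond order, and O5-C6 has covered 51% of the way to its product bond order. On average the two forming and breaking bonds stand at 43% of their change in bond order. The blind forecast that the transition state would be central holds: this is a central transition state.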